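On seeing the structures, the forecaster thought of a shift of a saturated carbon from one end of a three-carbon unit to the other. Writing it down for myself: the reactant is `[H]/N=[C:2](\[CH:9]=[CH:3]/N)[C@H:7](C)N` and the product is `C[CH:7](N)[CH:3](N)[CH:9]=[C:2]=N`. C7 carries a methyl group and an amino group. In the reactant C7 is bonded to C2, the imine carbon. In the product C7 is bonded to C3, the carbon that bears the other amino group. C7-C2 breaks and C7-C3 forms. C9 stands between C2 and C3, so the reacting atoms C7, C2, C9 and C3 make a ring of four atoms at the saddle point.

Now the forecaster's reasoning. The forecaster argued that a shift of an alkyl group of this kind should be a poor process by orbital symmetry unless the migrating carbon inverts. It reasoned that the three substituents on the migrating carbon would have to go into a planar arrangement bridging the two termini. The forecaster pictured some relief from the two amino groups, expecting that one could stabilise positive charge on the migrating carbon. It thought that the saddle point could take on polar character, with negative charge spread over the three-atom fragment and onto the imine nitrogen. The forecaster reasoned that this polarisation would ease the barrier compared with a pure hydrocarbon shift. It also expected that loss of conjugation and an energetically costly product would keep the activation energy up. For the geometry, the forecaster expected both partial bonds to be long, with the breaking bond guessed shorter than the forming one. The transition state was expected to be central.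

Next, what the calculation gives. The geometry comes before the energies: the saddle point shows 2.36 Å for C7-C3 and 2.44 Å for C7-C2 at the transition state. To talk about how far the bonds have changed I need a convention: by bond order is meant the Wiberg bond order in the IAO basis, by charge the IAO charge, at B3LYP-D3(BJ)/def2-SVP on the data set's geometries. On each bond's share: C7-C3 stands at 33% of its change in bond order at the transition state, and C7-C2 stands at 70% of its change in bond order. The calculation also gives an average: the two forming and breaking bonds have made 51% of their change in bond order on average. The migrating carbon comes out as C7 with a charge of -0.17 e, next to C2 with a charge of 0.19 e. By this measure, the forecaster's guess of positive charge on the migrating carbon does not hold.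

For the energies, the convention: the level is B3LYP-D3/TZVP in the gas phase and the energies are given in electronic energy, unless something else is named; a barrier is counted from the reactant as the data set optimised it on its own. The RGD1 data set reports no path followed from this saddle point at a DFT level; it assigned the saddle point to this reaction with a trained classifier; the energies, at B3LYP-D3/TZVP, are the set's own, and the bond orders and charges are ours, at B3LYP-D3(BJ)/def2-SVP on the set's geometries. The calculation gives a barrier of 81.2 kcal/mol in electronic energy at B3LYP-D3/TZVP in the gas phase (above the reactant as the data set optimised it on its own). Between the two sides it gives a reaction energy in electronic energy at B3LYP-D3/TZVP in the gas phase (between the molecules of the two sides, each as the data set optimised it on its own) that comes to 16.7 kcal/mol. For the back reaction it gives a 64.4 kcal/mol reverse barrier in electronic energy at B3LYP-D3/TZVP in the gas phase (above the product as the data set optimised it on its own).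

Now item by item. On the barrier: the blind forecast of 46.0 kcal/mol for the barrier in electronic energy at B3LYP-D3/TZVP in the gas phase (above the reactant as the data set optimised it on its own) lies 35.2 kcal/mol under the calculated value. On the forming bond: the blind forecast of 2.20 Å for C7-C3 at the transition state is 0.16 Å shorter than the calculated value. On the breaking bond: the forecast of 2.05 Å for C7-C2 is 0.39 Å shorter than the calculated value. On the position of the transition state: the blind forecast that the transition state would be central holds: this is a central transition state.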